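Which bonds have to be made and broken in `[BH3-:9][NH3+:6].Brc1ccc([N:7]=[CH2:2])cc1>>[BH2:9][NH2:6].Brc1ccc([NH:7][CH3:2])cc1`?

As drawn, from left to right, this step is a transfer of two hydrogens from an amine borane to an imine. H6-N7 and H9-C2 are the new bonds on the product side; H6-N6 and B9-H9 are gone.

Which molecule gives up the two hydrogens? It is ammonia borane, `[BH3-:9][NH3+:6]`. Its boron, B9, carries three hydrogens, H9 among them, and a formal negative charge. Its nitrogen, N6, carries three hydrogens, H6 among them, and a formal positive charge.

Which molecule receives them? It is the imine `[CH2:2]=[N:7]c1ccc(Br)cc1`. Its methylene end, C2, is double-bonded to N7. N7 carries no hydrogen and stands on a benzene ring, with bromine on the ring carbon para to it.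

Where does each hydrogen end up? H6 passes from N6 to N7, and H9 passes from B9 to C2. C2-N7 drops to a single bond.

What stands on the product side? One product is the amine `[CH3:2][NH:7]c1ccc(Br)cc1`, in which N7 holds the former H6 and C2 is a methyl carbon with three hydrogens. The other is aminoborane, `[BH2:9][NH2:6]`, in which B9 and N6 each hold two hydrogens and neither atom carries a formal charge.

The two levels differ in how the energy is computed, not in the structures: the geometries are those of B3LYP-D3(BJ)/def2-SVP; the energies are electronic, in the gas phase; by reaction energy is meant the difference between the separate, relaxed molecules of the two sides.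

This step's reaction energy is -36.5 kcal/mol at M06-2X/def2-TZVP and -35.0 kcal/mol at ωB97M-V/def2-TZVP; that is a shift of +1.5 kcal/mol.

In this class, with 127 steps counted, the median shift is +1.2 kcal/mol, with eight of ten between +0.8 kcal/mol and +1.6 kcal/mol; this step is among those counted and lies inside that span.

For a further step of this class, add 1.2 kcal/mol to its reaction energy at M06-2X/def2-TZVP to estimate the one at ωB97M-V/def2-TZVP, allowing 0.4 kcal/mol, as far as that span reaches from the median; that margin is on the change of level alone.

Applied to this step, the rule turns -36.5 kcal/mol into -35.3 kcal/mol (plus 1.2 kcal/mol); the calculation at ωB97M-V/def2-TZVP has -35.0 kcal/mol, a gap of 0.3 kcal/mol, inside the margin.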